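How far does the barrier of this step shift between two kinds of calculation, and what do I allow for on the next step of its class?

Start with the drawing, `C[NH:3][CH:4]=O.N/[CH:9]=[CH:2]\O>>C[NH:3][CH:2](O)[CH:9](N)[CH:4]=O`: in the alkene, C9 carries an amino group and C2 carries a hydroxyl group, while in the amide, the nitrogen N3 carries a methyl group and sits next to the formyl carbon C4. A carbon-carbon bond forms, a carbon-nitrogen bond forms, a carbon-nitrogen bond breaks and a carbon-carbon double bond becomes a single bond: this step and the other members of its class, steps that start from two molecules, taken from a public data set and computed anew, share this pattern of bonds. Membership goes by the changing bonds and by which of them share an atom, not by what else the molecules bear; the largest member has 10 non-hydrogen atoms.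

Now take the two molecules in turn. One is a small amide: N3 bears one hydrogen besides its methyl group, and C4 bears one hydrogen and a doubly bonded oxygen. The other is a two-carbon alkene with one hydrogen on each of C9 and C2. The amide is cut in two at N3-C4, and that bond breaks. The formyl carbon C4 goes to C9, where the new bond C4-C9 forms. The nitrogen N3 goes to C2, where the new bond N3-C2 forms. C2-C9 drops to a single bond. At the saddle point the reacting atoms N3, C4, C9 and C2 form a ring of four atoms. In the product, C2 bears the hydroxyl group, N3 and one hydrogen, and C9 bears the amino group, C4 and one hydrogen.

Gas phase, electronic energies, barriers from the separated molecules; the geometries come from B3LYP-D3(BJ)/def2-SVP. From M06-2X/def2-TZVP to ωB97M-V/def2-TZVP this step's barrier goes from 46.8 kcal/mol to 45.3 kcal/mol: by -1.5 kcal/mol. The 217 steps of its class computed alike show -0.9 kcal/mol in the median for that change, eight of ten between -2.0 kcal/mol and +0.2 kcal/mol: this step lies inside that span. Here the allowance outweighs the class's median move, -0.9 kcal/mol; take the barrier at M06-2X/def2-TZVP of a next step computed alike and add the median of its class; the barrier at ωB97M-V/def2-TZVP should lie within 1.1 kcal/mol of that: it held in eight of ten or more of these steps. 1.5 kcal/mol is this step's miss with nothing added, 0.6 kcal/mol its miss with the median added (46.8 kcal/mol gives 45.9 kcal/mol, against 45.3 kcal/mol at ωB97M-V/def2-TZVP); the second is within the allowance. This step belongs to the 217 steps counted.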